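Working case for these notes: `O=C[C:7]([CH:5]=[CH2:8])=[CH2:9].C1CC1[CH:3]=[O:4]>>O=C[C:7]1=[CH:5][CH2:8][O:4][C@H:3](C2CC2)[CH2:9]1`. Two bonds have to be made. C9-C3 forms between a methylene end of the diene and the aldehyde carbon, and C8-O4 forms between the other methylene end and the aldehyde oxygen. Nothing has to be cut outright; the double bonds are what give way. C3-O4 drops to a single bond, C9-C7 and C5-C8 each drop to a single bond, and C7-C5 rises to a double bond. The left-hand molecule is an open-chain diene whose four chain carbons run C9, C7, C5, C8. Its one substituent is a formyl group on the inner carbon C7, and C5 bears a single hydrogen. The right-hand molecule is a cyclopropyl aldehyde: C3 bears the cyclopropyl group and one hydrogen, and O4 is bound to C3 alone. The path taken here is the endo approach, with cyclopropyl as the reference group, and the reacting atoms form a ring of six atoms at the transition state. New in the product is a six-membered ring with one oxygen in it. C3 is now a stereocentre bearing cyclopropyl, hydrogen, O4 and C9.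

A card (a summary in numbers, counted over reactions of one class) of this reaction's class rests on 30 reactions that we have computed ourselves; each is, as drawn, a hetero-Diels-Alder reaction of a diene with a heterodienophile; all of them pair a 2-substituted open-chain diene with an aliphatic aldehyde; for each the path counted is the one that takes the endo approach. Electronic energies throughout, at ωB97M-V/def2-TZVP//B3LYP-D3(BJ)/def2-SVP in the gas phase; barriers are measured from the separated molecules. With 27.0 kcal/mol as their median, eight of ten of the card's barriers fall between 19.1 kcal/mol and 29.4 kcal/mol. For a member left out, the estimate by the others' median lies 2.6 kcal/mol from its calculated barrier on the mean; it comes within two kcal/mol for 60% of the members. Without this reaction in the count the card's median, its estimate, is 27.0 kcal/mol. Computed for this reaction itself, the barrier is 27.0 kcal/mol. The range of eight in ten of the card's barriers has this one inside it. The estimate came out exactly right, to the tenth; the card's mean error is 2.6 kcal/mol. At the saddle point, C9-C3: between 2.03 Å and 2.10 Å in eight of ten of the card's reactions, 2.06 Å by the card's estimate, 2.06 Å in the calculation; C8-O4: between 1.95 Å and 2.04 Å in eight of ten of the card's reactions, 2.00 Å by the card's estimate, 2.00 Å in the calculation.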